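The same two molecules start both paths: the azide `COC[N:6]=[N+:8]=[N-:7]` and the alkene `C[C:1](C)=[CH:4]CC#N`. In the azide, N6 carries the methoxymethyl group, N8 is the central nitrogen and N7 the terminal one. In the alkene, C1 carries two methyl groups, and C4 carries one hydrogen and a cyanomethyl chain. The azide brings its two outer nitrogens to the double bond between these carbons. Each outer nitrogen has to find one alkene carbon, and there are two ways of pairing them.

One way is the methyl-bearing carbon at terminal nitrogen path, drawn as `COC[N:6]=[N+:8]=[N-:7].C[C:1](C)=[CH:4]CC#N>>COC[N:6]1[N:8]=[N:7][C:1](C)(C)[C@H:4]1CC#N`. Here N6-C4 forms and N7-C1 forms. The terminal nitrogen N7 ends up bonded to the carbon with the two methyl groups, and the substituted nitrogen N6 ends up bonded to the carbon with the chain. The other way is the methyl-bearing carbon at substituted nitrogen path, drawn as `COC[N:6]=[N+:8]=[N-:7].C[C:1](C)=[CH:4]CC#N>>COC[N:6]1[N:8]=[N:7][C@H:4](CC#N)[C:1]1(C)C`. Here N6-C1 forms and N7-C4 forms, and the two methyl groups stand on the ring carbon next to N6. Each product holds a five-membered ring of three nitrogens and two carbons, and the two products are isomers. In both, N6-N8 drops to a single bond, and C1-C4 drops to a single bond as well.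

The fork leaves three questions open. How high is the barrier on each path? What differs between the two transition states? And what does the pairing do to the energy of the product?

At the saddle point of either path, the reacting atoms form a ring of five atoms: N6, N8, N7, C1 and C4. The two rings hold the same atoms and differ in which nitrogen is paired with which carbon. The heights of the two saddle points come next. Unless the sentence names something else, read every energy as electronic energy at ωB97M-V/def2-TZVP on geometries from B3LYP-D3(BJ)/def2-SVP in the gas phase and every barrier as measured from the separated molecules. In the calculation, going from the methyl-bearing carbon at terminal nitrogen path to the methyl-bearing carbon at substituted nitrogen path lowers the barrier in electronic energy above the separated molecules at ωB97M-V/def2-TZVP//B3LYP-D3(BJ)/def2-SVP in the gas phase by 1.6 kcal/mol, from 20.8 kcal/mol to 19.2 kcal/mol. With these two barriers in hand, the methyl-bearing carbon at substituted nitrogen path is favoured over the methyl-bearing carbon at terminal nitrogen path, of the paths computed.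

What differs between the two transition states? To look inside the saddle points, note that charges are IAO charges and bond orders are Wiberg bond orders in the IAO basis, at B3LYP-D3(BJ)/def2-SVP. On the position along the path, the transition state is early in both paths. For the forming bonds and the outer nitrogens, the two paths are about the same in the mean share of their change in bond order that the two forming bonds have made, the charge on N6, the charge on N7 and the synchronicity, all at the transition state.

That leaves the two alkene carbons. Each label stays with its atom across the fork: C4 is still the carbon with the chain, and C1 is still the carbon with the two methyl groups. What charge does each of them carry at the saddle point? The optimised structures give the alkene carbons -0.10 e on C4 at the transition state of the methyl-bearing carbon at terminal nitrogen path and 0.03 e on C1. In the other pairing the same carbons carry -0.15 e on C4 at the transition state of the methyl-bearing carbon at substituted nitrogen path and 0.09 e on C1.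

The products are next. They hold the same ring atoms and differ in which ring carbon stands beside N6. Does this change the reaction energy? The reaction energy in electronic energy between the separate, relaxed molecules of the two sides at ωB97M-V/def2-TZVP//B3LYP-D3(BJ)/def2-SVP in the gas phase on the methyl-bearing carbon at terminal nitrogen path, -34.2 kcal/mol, and that on the methyl-bearing carbon at substituted nitrogen path, -33.8 kcal/mol, are about the same.

One last question remains, on the method that produced the geometries of these saddle points: what barriers does it give for them? The barrier in electronic energy above the separated molecules at B3LYP-D3(BJ)/def2-SVP in the gas phase on the methyl-bearing carbon at substituted nitrogen path, 12.0 kcal/mol, is lower than that on the methyl-bearing carbon at terminal nitrogen path, 13.1 kcal/mol.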